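As a synthetic chemist I start with the drawing: `N#C[C:2](=[CH2:5])[CH-:7][N+:8]#[C:3]c1ccc(Br)cc1>>N#C[C:2]1=[CH:7][N:8]=[C:3](c2ccc(Br)cc2)[CH2:5]1`. On the left, C3 carries a bromophenyl group and is triply bonded to the positively charged N8. N8 is bonded to C7, the carbon with the negative charge and one hydrogen. C7 is joined to C2, which carries the cyano group and a double bond to the methylene end C5. On the right, C3 and C5 are bonded, so a ring closes, and it has five atoms: C2, C7, N8, C3 and C5. The charges of the left-hand drawing are gone.

As drawn, from left to right, this step is a 1,5-electrocyclisation of a C-vinyl nitrile ylide.

One new bond forms, C3-C5, and it closes the ring. C2-C5 drops to a single bond and C7-C2 rises to a double bond. C3-N8 is drawn triple on the left and double on the right.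

How high is the climb to the saddle point where C3 and C5 meet? What reaction energy goes with it? How far do those numbers differ from one level to the next?

The saddle point and the minima on both sides were optimised at B3LYP-D3(BJ)/def2-SVP, and every other level here is a single point on those structures. Unless something else is named, barriers are counted from the reactant at its lowest located minimum and given in electronic energy, in the gas phase, at B3LYP-D3(BJ)/def2-SVP. The calculation gives the ring closure a 10.7 kcal/mol barrier at B3LYP-D3(BJ)/def2-SVP in the gas phase, in electronic energy, above the reactant at its lowest located minimum. For the whole step it has a reaction energy of -46.4 kcal/mol at B3LYP-D3(BJ)/def2-SVP in the gas phase, in electronic energy, between the reactant and the product, each at its lowest located minimum.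

The single points start with the level whose name stands closest to that one. This level gives a 10.9 kcal/mol barrier at B3LYP/6-31G(d)//B3LYP-D3(BJ)/def2-SVP in the gas phase, in electronic energy, above the reactant at its lowest located minimum. The same ring closure then comes with a reaction energy of -47.3 kcal/mol at B3LYP/6-31G(d)//B3LYP-D3(BJ)/def2-SVP in the gas phase, in electronic energy, between the reactant and the product, each at its lowest located minimum. Side by side, from B3LYP-D3(BJ)/def2-SVP to B3LYP/6-31G(d)//B3LYP-D3(BJ)/def2-SVP the barrier, counted from the reactant at its lowest located minimum, moves by 0.2 kcal/mol: the two values count as about the same; both barriers are in electronic energy in the gas phase.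

Now I keep that basis set and change the functional. The step has a 10.6 kcal/mol barrier at M06-2X/6-31G(d)//B3LYP-D3(BJ)/def2-SVP in the gas phase, in electronic energy, above the reactant at its lowest located minimum. The ring product comes in with a reaction energy of -53.7 kcal/mol at M06-2X/6-31G(d)//B3LYP-D3(BJ)/def2-SVP in the gas phase, in electronic energy, between the reactant and the product, each at its lowest located minimum. Against the starting level, from B3LYP-D3(BJ)/def2-SVP to M06-2X/6-31G(d)//B3LYP-D3(BJ)/def2-SVP the barrier, counted from the reactant at its lowest located minimum, moves by 0.1 kcal/mol: the two values count as about the same; both barriers are in electronic energy in the gas phase.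

Next I keep that functional and change the basis set. The saddle point now stands at an 11.2 kcal/mol barrier at M06-2X/def2-TZVP//B3LYP-D3(BJ)/def2-SVP in the gas phase, in electronic energy, above the reactant at its lowest located minimum. For the ring product there is a reaction energy of -50.4 kcal/mol at M06-2X/def2-TZVP//B3LYP-D3(BJ)/def2-SVP in the gas phase, in electronic energy, between the reactant and the product, each at its lowest located minimum. Again side by side, from B3LYP-D3(BJ)/def2-SVP to M06-2X/def2-TZVP//B3LYP-D3(BJ)/def2-SVP the barrier, counted from the reactant at its lowest located minimum, moves by 0.5 kcal/mol: the two values count as about the same; both barriers are in electronic energy in the gas phase.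

Two levels remain, both on the basis set of the geometry's own level. One of them gives a 10.1 kcal/mol barrier at PBE0-D3(BJ)/def2-SVP//B3LYP-D3(BJ)/def2-SVP in the gas phase, in electronic energy, above the reactant at its lowest located minimum. Its figure for the whole step is a reaction energy of -53.0 kcal/mol at PBE0-D3(BJ)/def2-SVP//B3LYP-D3(BJ)/def2-SVP in the gas phase, in electronic energy, between the reactant and the product, each at its lowest located minimum. Set beside the starting level, from B3LYP-D3(BJ)/def2-SVP to PBE0-D3(BJ)/def2-SVP//B3LYP-D3(BJ)/def2-SVP the barrier, counted from the reactant at its lowest located minimum, moves by 0.6 kcal/mol: the two values count as about the same; both barriers are in electronic energy in the gas phase.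

The other gives a 10.9 kcal/mol barrier at ωB97X-D/def2-SVP//B3LYP-D3(BJ)/def2-SVP in the gas phase, in electronic energy, above the reactant at its lowest located minimum. Its figure for the whole step is a reaction energy of -53.2 kcal/mol at ωB97X-D/def2-SVP//B3LYP-D3(BJ)/def2-SVP in the gas phase, in electronic energy, between the reactant and the product, each at its lowest located minimum. With that, from B3LYP-D3(BJ)/def2-SVP to ωB97X-D/def2-SVP//B3LYP-D3(BJ)/def2-SVP the barrier, counted from the reactant at its lowest located minimum, moves by 0.2 kcal/mol: the two values count as about the same; both barriers are in electronic energy in the gas phase.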